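`CC[C:4]#[N+:1][CH2-:8].C1C[C:2](=[O:3])C1`

An ethyl group sits on C4 of the ylide and two hydrogens on its terminal carbon C8, while two ring methylene groups flank the carbonyl carbon C2 of the ketone: `CC[C:4]#[N+:1][CH2-:8].C1C[C:2](=[O:3])C1>>CC[C:4]1=[N:1][CH2:8][O:3][C:2]12CCC2`. As drawn, from left to right, this step is a 1,3-dipolar cycloaddition of a nitrile ylide to a carbonyl group. One partner, `[CH2-:8][N+:1]#[C:4]CC`, has the nitrogen N1 between C4 and C8, with a triple bond drawn to C4 and a single bond to C8; N1 carries a formal plus charge and C8 a formal minus charge. The other partner, `[O:3]=[C:2]1CCC1`, is cyclobutanone, a four-membered carbon ring bearing a ketone group. The product, `CC[C:4]1=[N:1][CH2:8][O:3][C:2]12CCC2`, is a spiro compound in which a five-membered ring and a four-membered ring share one carbon atom. The ring containing the nitrogen and the oxygen runs through C4, N1, C8, O3 and C2, and C2 is the shared spiro atom. Two bonds form, C4-C2 and C8-O3, and both are new on the product side. C2-O3 drops to a single bond. No pair of atoms bonded in the reactants stands unbonded in the product. The triple bond between C4 and N1 is drawn as a double bond in the product. C2 there bears O3, C4 and the two ring methylene groups. The product carries no formal charge. By reaction energy is meant the difference between the separate, relaxed molecules of the two sides; the two levels differ in how the energy is computed, not in the structures: the geometries are those of B3LYP-D3(BJ)/def2-SVP; the energies are electronic, in the gas phase. The reaction energy of this step is -54.5 kcal/mol at B3LYP-D3(BJ)/def2-SVP, -49.3 kcal/mol at B3LYP-D3(BJ)/def2-TZVP; that is a shift of +5.2 kcal/mol. Over 51 counted steps of this class, the shift has a median of +4.8 kcal/mol, eight of ten from +3.8 kcal/mol to +7.0 kcal/mol; this step is among those counted and lies inside that span. Given a further step of the class, the class's rule gives that step's reaction energy at B3LYP-D3(BJ)/def2-TZVP as the one at B3LYP-D3(BJ)/def2-SVP plus 4.8 kcal/mol, allowing 2.2 kcal/mol, that span's farthest reach from its median; what the margin covers is the shift's spread among the counted steps, not the error of either level. For this step the rule yields -54.5 kcal/mol plus 4.8 kcal/mol, that is -49.7 kcal/mol, against -49.3 kcal/mol at B3LYP-D3(BJ)/def2-TZVP, 0.4 kcal/mol away, inside the margin. On the same geometries the more reliable ωB97M-V/def2-TZVP gives this step a reaction energy of -60.8 kcal/mol.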